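`Clc1ccc([C:8]#[N+:6][S-:4])cc1.OC[C:2]#[CH:7]>>OC[c:2]1[s:4][n:6][c:8](-c2ccc(Cl)cc2)[cH:7]1`

`Clc1ccc([C:8]#[N+:6][S-:4])cc1.C[C:2]#[CH:7]>>C[c:2]1[s:4][n:6][c:8](-c2ccc(Cl)cc2)[cH:7]1`

One class holds both reactions shown: taken from left to right as drawn, either one is a 1,3-dipolar cycloaddition of a nitrile sulfide to an alkyne.

The hydroxymethyl member and the methyl member share one partner, the nitrile sulfide, in which a chlorophenyl ring sits on C8 of the chain C8, N6, S4, with a formal positive charge on N6 and a formal negative charge on S4. The other partner on each left-hand side is a terminal alkyne, whose triple bond joins C7, which carries hydrogen, to C2, which carries the substituent. Each right-hand side is one neutral molecule, with a five-membered ring of C2, S4, N6, C8 and C7. The right-hand side has two bonds that the left-hand side lacks: C8-C7 and S4-C2, the two links that close the ring. No bond between labelled atoms is gone from the drawing, yet C8-N6 and C7-C2, triple on the left-hand side, stand as ring bonds on the right-hand side. The one group that is changed is the substituent on C2: a hydroxymethyl group in the hydroxymethyl member, a methyl group in the methyl member. On both sides of each reaction it sits directly on C2, an atom with a new bond. The hydroxyl oxygen stands two bonds away from C2.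

The level B3LYP-D3(BJ)/def2-SVP and electronic energy are common to the four reaction energies; reaction energies are ranked with their signs, the more negative being the lower, and not ranked at 1.0 kcal/mol or less apart; structures are not part of the comparison: reactants and products are the gas-phase ones in both media; a reaction energy is, for both members, the difference between the separate, relaxed molecules of the two sides, left-hand side subtracted from right-hand side. For the reaction energy in the gas phase the calculation returns -82.4 kcal/mol for the hydroxymethyl member and -79.8 kcal/mol for the methyl member, so that the hydroxymethyl member lies 2.6 kcal/mol lower. The reaction energies in a conductor-like polarizable continuum model of toluene are -80.7 kcal/mol (the hydroxymethyl member) and -78.1 kcal/mol (the methyl member): the hydroxymethyl member is lower in reaction energy by 2.6 kcal/mol. Run the methyl member's reaction forwards and the hydroxymethyl member's backwards, on paper: the energy of that exchange is the methyl member's reaction energy less the hydroxymethyl member's. Putting the conductor-like model of toluene in place of the gas phase shifts the hydroxymethyl member's reaction energy by +1.7 kcal/mol and the methyl member's by +1.7 kcal/mol: the difference stays at +2.6 kcal/mol, the same to the tenth. The count for this class covers 363 pairs built from 281 reactions: signs aside, the median is 1.8 kcal/mol for a reaction energy's shift and 0.2 kcal/mol for a difference's change, and 0.6 kcal/mol bounds the change in eight pairs out of ten; 186 pairs can be ranked in the gas phase, and in the conductor-like model of toluene the ranking is unchanged in 176, reversed in none and lost, as too close, in 10; this pair was itself counted. In the case of one more pair from this class, estimate the difference in the conductor-like model of toluene by the one in the gas phase; eight times out of ten the two lie within 0.6 kcal/mol; in 176 of the 186 ranked pairs the lower member stays the same; single reaction energies are shifted at least twice as much, 1.8 kcal/mol against 0.2 kcal/mol in the median; the 0.6 kcal/mol reflects how the differences scatter, not how accurate the continuum model is. In this pair the difference is the same to the tenth at both settings, within the rule's 0.6 kcal/mol; the hydroxymethyl member stays the lower member, in the gas phase and in the conductor-like model of toluene.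

How often such an estimate holds was counted on some computed cases of the class; for further cases it may hold less often.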